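`C[S:2](C)=O.C1CCC([C:6](=[O:5])[O:9][OH:4])C1`

S2-O4, H4-O5, O4-H4 and O4-O9 are the bonds to make and break in `C[S:2](C)=O.C1CCC([C:6](=[O:5])[O:9][OH:4])C1>>C[S:2](C)(=O)=[O:4].C1CCC([C:6]([OH:5])=[O:9])C1`. As drawn, from left to right, this step is an oxidation of a sulfoxide to a sulfone by a peracid. The barrier is computed for the neutral sulfoxide and the neutral peracid in the gas phase, so it gives no rate, and this step alone does not show how a sulfoxide compares with its sulfide. In the sulfoxide, S2 carries two methyl groups and one oxygen atom. The peracid is a cyclopentane ring with a single substituent, and C6 is the carbon of that substituent, attached directly to a ring carbon. C6 carries O5 as its carbonyl oxygen and O9 by a single bond; O9 is joined to O4, and O4 bears H4. Both bonds that break sit on O4. O4 is the oxygen that ends up on sulfur: S2-O4 forms and O4-O9 breaks. H4 changes partner within the peracid: O4-H4 breaks and H4-O5 forms. At C6 the two oxygens trade roles: C6-O5 drops to a single bond and O9-C6 rises to a double bond. The sulfone has O4 as a new second oxygen on S2, and the other product is a carboxylic acid with the former H4 on O5. On geometries from B3LYP-D3(BJ)/def2-SVP throughout: electronic energies in the gas phase, with barriers from the separated molecules. At M06-2X/def2-TZVP this step's barrier is 21.2 kcal/mol, at ωB97M-V/def2-TZVP 18.0 kcal/mol: a move by -3.2 kcal/mol. Eight of ten of the 44 steps of its class computed alike show a move between -3.8 kcal/mol and -3.1 kcal/mol, with a median of -3.4 kcal/mol: this step lies inside that span. For a next step computed alike expect the barrier at ωB97M-V/def2-TZVP within 0.4 kcal/mol of its barrier at M06-2X/def2-TZVP plus the class's median: it held in eight of ten or more of these steps. With nothing added this step's barriers at M06-2X/def2-TZVP and at ωB97M-V/def2-TZVP lie 3.2 kcal/mol apart; with the median added the sum reads 17.8 kcal/mol and misses by 0.2 kcal/mol: within the allowance. This step is itself among the 44 steps counted.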